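Reading the drawing from the left, `O=[N+]([O-])c1ccc([S@:5](=O)[O:8][CH2:4][C:1]#[CH:7])cc1>>O=[N+]([O-])c1ccc([S:5](=O)([CH:7]=[C:1]=[CH2:4])=[O:8])cc1`, the sulfur S5 sits in a sulfinate ester: it bears one doubly bonded oxygen, a benzene ring with a nitro group opposite the sulfur, and the singly bonded oxygen O8. O8 carries the propargyl group: the methylene carbon C4 is bonded to O8 and to C1, and C1 is triple-bonded to the terminal carbon C7, which holds one hydrogen. Worth noting for myself: S5 is drawn as a stereocentre in the reactant and carries no stereo mark in the product.

As drawn, from left to right, this step is a [2,3] rearrangement of a propargyl sulfinate to an allenyl sulfone.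

Now the bonds. C7-S5 forms, joining the sulfur to the terminal alkyne carbon, and C4-O8 breaks, cutting the methylene carbon off from the oxygen. At the saddle point the reacting atoms S5, O8, C4, C1 and C7 form a ring of five atoms. As drawn, O8-S5 rises to a double bond, C1-C4 rises to a double bond, and C7-C1 drops from a triple to a double bond. New in the product are the allene, with C1 doubly bonded on both sides and C4 as a terminal methylene, and the sulfone, with S5 now bearing two doubly bonded oxygens and C7 next to the ring.

Geometries from B3LYP-D3(BJ)/def2-SVP; on them electronic energies in the gas phase, barriers from the reactant at its lowest located minimum. 31.2 kcal/mol at M06-2X/def2-TZVP, 28.5 kcal/mol at ωB97M-V/def2-TZVP: this step's barrier moves by -2.7 kcal/mol between the two. In its class 85 steps are computed alike, median move -2.7 kcal/mol; eight of ten of those steps lie between -3.8 kcal/mol and -1.9 kcal/mol: this step lies inside that span. The class's median added to the barrier at M06-2X/def2-TZVP estimates the barrier at ωB97M-V/def2-TZVP for a next step computed alike, 1.1 kcal/mol being the allowance: in eight of ten cases or more a counted step stayed within the allowance. This step's own barriers, 31.2 kcal/mol at M06-2X/def2-TZVP and 28.5 kcal/mol at ωB97M-V/def2-TZVP, differ by 2.7 kcal/mol; the sum with the median is 28.5 kcal/mol, 0.0 kcal/mol the distance left: within the allowance. This step belongs to the 85 steps counted.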